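`CC(C)(C[CH2:9]C)[CH:1]=[O:4]>>CC1(C)C[CH:9](C)[CH:1]1[OH:4]` Of the three places along the path, at which is the oxygen atom of the aldehyde group most negative?

The reactant `CC(C)(C[CH2:9]C)[CH:1]=[O:4]` is an open-chain aldehyde with a quaternary carbon next to the carbonyl group and a propyl chain on that carbon. The product `CC1(C)C[CH:9](C)[CH:1]1[OH:4]` is a cyclobutanol. C9-C1 forms, O4-H9 forms and C9-H9 breaks, and the reacting atoms make a ring of four atoms at the transition state.

Reactant end of the path, transition state, product end: in that order, the named atoms' IAO charges, at B3LYP-D3(BJ)/def2-SVP, in e: C9 -0.22, -0.22, -0.11; H9 0.12, 0.38, 0.33; O4 -0.38, -0.63, -0.52; C1 0.27, 0.20, 0.10. O4 is the carbonyl oxygen of the reactant and the hydroxyl oxygen of the product, and O4 is more negative at the transition state than at either end of the path: by 0.25 e than at the reactant end, by 0.11 e than at the product end. H9 starts on the methylene carbon of the propyl chain that neighbours the terminal methyl group and ends on oxygen; on the way to the transition state H9 has become more positive by 0.26 e: the largest such shift among the named atoms.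

Once more in the order reactant end of the path, transition state, product end, the bonds that change have these Wiberg orders (IAO basis, at B3LYP-D3(BJ)/def2-SVP): C9-C1 0.00, 0.48, 0.97; O4-H9 0.00, 0.25, 0.87; C9-H9 0.95, 0.22, 0.00; C1-O4 1.93, 1.14, 0.99. The hydrogen is bonded to carbon in the aldehyde as drawn and to oxygen in the cyclobutanol as drawn; at the transition state C9-H9, which breaks, has gone through 77% of its change in bond order, the most among the bonds that form or break, and O4-H9, which forms, through 29%, the least. Over the bonds that form or break (C9-C1, O4-H9 and C9-H9), and not over those that only change their order, the synchronicity at the transition state comes to 0.76; at 1 all of them would have gone through the same share of their change in bond order. Reactant end of the path, transition state, product end: in that order, the sum of the Wiberg orders of the changing bonds that end at one atom: O4 (O4-H9 and C1-O4): 1.93, 1.39, 1.86, the transition state's the lowest of the three; H9 (O4-H9 and C9-H9): 0.95, 0.47, 0.87, the transition state's the lowest of the three. Of every 100 named atoms, in the steps computed for this set as this one was, that have two or more changing bonds and are more negative at the transition state than at either end of the path, the sum of these bonds' orders is lowest at the transition state, by 0.10 or more against both ends, in 95, neither lowest nor highest by that much in 5, and highest in 0; O4 is one of the 95 with the lowest sum at the transition state. For the closure of the carbon ring with transfer of the hydrogen in the same step, the calculation gives an 85.3 kcal/mol barrier in electronic energy above the minimum at the reactant end of the path at ωB97M-V/def2-TZVP//B3LYP-D3(BJ)/def2-SVP in the gas phase.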